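The bonds to make in `OC[c:10]1[n:6][n:11][cH:3][n:8][n:2]1.C[C:9]#[CH:1]>>C[C:9]1=[CH:1][C@:10]2(CO)[N:6]=[N:11][C@H:3]1[N:8]=[N:2]2` are C10-C1 and C3-C9, and the drawing breaks none. As drawn, from left to right, this step is a Diels-Alder reaction of an azine with an alkyne. The azine, `OC[c:10]1[n:6][n:11][cH:3][n:8][n:2]1`, is a six-membered ring of four nitrogens and two carbons: C10 carries a hydroxymethyl group, C3 carries a hydrogen, and the two carbons stand opposite each other, with N6 and N11 on one side and N2 and N8 on the other. The alkyne, `[CH:1]#[C:9]C`, is propyne: C1 is the terminal carbon with its hydrogen, and C9 carries the methyl group. In the bicyclic product, `C[C:9]1=[CH:1][C@:10]2(CO)[N:6]=[N:11][C@H:3]1[N:8]=[N:2]2`, C10 and C3 are the bridgeheads, joined by three two-atom bridges: N6-N11, N2-N8 and C1-C9. C10-N2, C10-N6, N8-C3 and N11-C3 each drop to a single bond. N2-N8 and N6-N11 each rise to a double bond. C1-C9 is a triple bond in the alkyne and a double bond in the product. The structures are the gas-phase ones throughout, and a solvent model is laid on them in single-point calculations; all barriers rest on electronic energies from B3LYP-D3(BJ)/def2-SVP; the zero of every barrier is the separated molecules. This step's barrier is 11.8 kcal/mol in a conductor-like polarizable continuum model of acetonitrile and 14.0 kcal/mol in the SMD (solvation model based on density) continuum model of acetonitrile, and the shift is +2.2 kcal/mol. Looking at all 57 counted steps of this class, a median shift of +2.0 kcal/mol is found, and a span of +1.4 kcal/mol to +2.5 kcal/mol for eight of ten; this step belongs to those counted and lies within that span. Turning to a further step of this class, add 2.0 kcal/mol to its barrier in the conductor-like model of acetonitrile to estimate the one in the SMD model of acetonitrile; the margin on that is 0.6 kcal/mol, the farthest that the span runs from its median; the margin speaks of the shift alone and leaves open whether either model is right. With this step's own numbers the rule reads 11.8 kcal/mol plus 2.0 kcal/mol, or 13.8 kcal/mol; in the SMD model of acetonitrile the calculation finds 14.0 kcal/mol; the gap, 0.2 kcal/mol, lies inside the margin; without the 2.0 kcal/mol of the rule the gap is 2.2 kcal/mol.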